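On seeing `C[N:3]1[C:1](=O)C[C:9](O)=[C:8]1N` next to `C/[N:3]=[C:8](\N)[C:9]1(O)C[C:1]1=O`, the forecaster thought of a carbonyl carbon handed over from a ring nitrogen to a ring carbon. The drawn structures say as much. The reactant is a ring of five atoms. In it C1, the carbonyl carbon, is bonded to N3, and C9 carries the hydroxyl group. N3-C1 breaks and C1-C9 forms. What remains is a ring of three carbon atoms that bears the ketone, with the nitrogen-bearing carbon C8 now standing outside it.

How costly should that be? The forecaster reasoned that the reactant would give up the delocalisation of its amide and of its enol and amine groups. It reasoned that the small ketone ring of the product would be a heavy burden. The forecaster judged that the new amidine unit would give back only part of what was given up. The step was therefore expected to run strongly against the energy, with a barrier that should exceed that cost. The forecaster argued that a shift of an acyl group across three atoms would suffer from poor orbital overlap, so it expected a barrier above what pericyclic steps usually ask.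

What should the saddle point look like? The forecaster reasoned that a step so costly would have a transition state like its product. The new carbon-carbon contact was expected to be already fairly close, and the old bond to nitrogen was expected to be stretched well beyond its bonded length.

Now to the calculation, beginning with the course of the reaction: the path has a single stage. At the saddle point the reacting atoms C1, N3, C8 and C9 form a ring of four atoms.

Where does the new bond stand? The optimised saddle point has C1-C9 at 1.79 Å at the transition state, and the path then arrives at C1-C9 at 1.50 Å at the product end of the path. On this distance, the blind forecast of 1.90 Å for C1-C9 at the transition state is 0.11 Å longer than the calculated value and counts as a hit.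

Where does the old bond stand? The path sets out with N3-C1 at 1.39 Å at the reactant end of the path and reaches the saddle point with N3-C1 at 2.09 Å at the transition state. The forecast of 2.05 Å for N3-C1 is 0.04 Å shorter than the calculated value and counts as a hit.

How far have the bonds changed in electronic terms? A word on the measures is needed: bond orders are Wiberg bond orders in the IAO basis and charges are IAO charges, at B3LYP-D3(BJ)/def2-SVP. For the new bond, C1-C9 has made 57% of its change in bond order at the transition state. For the old one, N3-C1 has made 74% of its change in bond order. Taking both, on average the two forming and breaking bonds stand at 65% of their change in bond order. The two bonds that only change their order show an N3-C8 bond order of 1.43 and a C8-C9 bond order of 1.11. The nitrogen atom carries a charge of -0.17 e on N3 at the reactant end of the path and a charge of -0.39 e on N3 at the transition state. As to the place of the saddle point on the path, the blind forecast that the transition state would be late holds: the saddle point is late.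

How high is the climb? The convention comes before the energies: barriers are counted from the minimum at the reactant end of the path; unless something else is named they are given in electronic energy, in the gas phase, at ωB97M-V/def2-TZVP//B3LYP-D3(BJ)/def2-SVP. Between its two ends the step has a reaction energy in electronic energy between the minima at the two ends of the path at ωB97M-V/def2-TZVP//B3LYP-D3(BJ)/def2-SVP in the gas phase that comes to 43.2 kcal/mol. Two other functionals were tried on the same geometries. One yields a barrier of 65.4 kcal/mol in electronic energy above the minimum at the reactant end of the path at B3LYP-D3(BJ)/def2-SVP in the gas phase. The other yields a barrier of 66.8 kcal/mol in electronic energy above the minimum at the reactant end of the path at M06-2X/def2-TZVP//B3LYP-D3(BJ)/def2-SVP in the gas phase. The reference calculation arrives at a barrier of 66.3 kcal/mol in electronic energy above the minimum at the reactant end of the path at ωB97M-V/def2-TZVP//B3LYP-D3(BJ)/def2-SVP in the gas phase. Set against that number, the blind forecast of 48.0 kcal/mol for the barrier in electronic energy above the minimum at the reactant end of the path at ωB97M-V/def2-TZVP//B3LYP-D3(BJ)/def2-SVP in the gas phase lies 18.3 kcal/mol under the calculated value.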